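The non-hydrogen atoms of the bonds to be made and broken carry their labels in the drawn reaction: `[H]/[N:9]=[CH:5]/OO.C[CH2:3][CH3:4]>>C[CH:3]=[CH2:4].OO[CH2:5][NH2:9]`. A carbon-hydrogen bond forms, a hydrogen-nitrogen bond forms, two carbon-hydrogen bonds break, a carbon-carbon single bond becomes a double bond and a carbon-nitrogen double bond becomes a single bond: this pattern the step shares with the other members of its class, steps that start from two molecules, all from a public data set, all recomputed at one level. For the class it counts which bonds change and which of them share an atom, nothing else in the molecules; no member has more than 9 non-hydrogen atoms. H3-C5 and H4-N9 are the two new bonds, and C3-H3 and C4-H4 are the two that break. One molecule is an imine with a single carbon. Its carbon, C5, is double-bonded to N9 and bears one hydrogen and a hydroperoxy group, joined through oxygen. N9 bears one hydrogen. The other molecule is propane. C3 is its central carbon and bears H3, one further hydrogen and a methyl group. C4 is an end carbon, bonded to C3, and bears H4 and two further hydrogens. H3 and H4 sit on neighbouring carbons of propane, one on each. C3-C4 rises to a double bond, and C5-N9 drops to a single bond. At the saddle point the reacting atoms C3, H3, C5, N9, H4 and C4 form a ring of six atoms. New in the products are the double bond of propene, where C3 now bears the methyl group and one hydrogen and C4 bears two hydrogens, and an amino group on a saturated carbon: C5 now bears two hydrogens, the hydroperoxy group and N9, and N9 bears two hydrogens. The two barriers told here count from the separated molecules; in this class two molecules meet at the saddle point; all at B3LYP-D3(BJ)/def2-SVP, geometries and harmonic frequencies too, as ideal gases at 298.15 K and 1 atm each. A Gibbs free energy of activation adds to the electronic barrier the changes in zero-point energy, thermal enthalpy and, times minus the temperature, entropy. The electronic barrier of this step, 50.8 kcal/mol, becomes 58.3 kcal/mol in free energy: the correction amounts to +7.5 kcal/mol. +11.8 kcal/mol is the entropy term by itself: where two molecules moved and turned freely, one unit does so at the saddle point, and the rest has become vibration. The class is counted over 43 steps: their median correction is +8.6 kcal/mol, and four in five of them fall between +7.4 kcal/mol and +9.4 kcal/mol; the step told here lies inside that range. With 8.6 kcal/mol added, the electronic barrier met the barrier in free energy within 1.2 kcal/mol in at least four of five counted steps; the same serves for a further step of the class. For this step the sum is 59.4 kcal/mol, the computed barrier 58.3 kcal/mol: a gap of 1.1 kcal/mol, inside the margin.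

How often such an estimate holds was counted on some computed cases of the class; for further cases it may hold less often.

With the geometries unchanged, a better level, ωB97M-V/def2-TZVP, gives this step an electronic barrier of 58.7 kcal/mol.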